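`Clc1ccc([C:8]#[N+:4][S-:5])cc1.C[C:2]#[CH:7]>>C[c:2]1[c:8](-c2ccc(Cl)cc2)[n:4][s:5][cH:7]1`

`Clc1ccc([C:8]#[N+:4][S-:5])cc1.Br[C:2]#[CH:7]>>Clc1ccc(-[c:8]2[n:4][s:5][cH:7][c:2]2Br)cc1`

Each of the two reactions drawn here, read from left to right, is a 1,3-dipolar cycloaddition of a nitrile sulfide to an alkyne.

One swap separates these two: the methyl member has a methyl group on C2 of the alkyne, and the bromo member has a bromine atom on that same carbon. Everything else is shared. The nitrile sulfide is the same molecule in both: a para-chlorophenyl ring on C8, C8 triply bonded to N4, N4 bearing the formal positive charge, and N4 bonded to S5, which bears the formal negative charge. The alkyne is terminal in both: C2 triply bonded to C7, with one hydrogen on C7.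

Bonds, for both reactions: two form, C8-C2 and S5-C7. Neither reaction has a bond drawn as breaking. C8-N4 and C2-C7 are drawn triple in the reactants and as ring bonds in the product. Worth remembering where the swapped group sits: directly on C2, an atom that forms a new bond.

Each product is an isothiazole, a ring of five atoms running S5, N4, C8, C2, C7. The chlorophenyl ring stays on C8, C7 keeps its hydrogen, and C2 carries methyl in the methyl member and bromine in the bromo member.

The energies at both levels rest on the geometries optimised at B3LYP-D3(BJ)/def2-SVP; every barrier below is an electronic energy in the gas phase; gaps of 1.0 kcal/mol or less are left uncalled; a barrier means, for both members, the height above the separated molecules.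

The barriers at B3LYP-D3(BJ)/def2-SVP are 9.9 kcal/mol for the methyl member and 7.6 kcal/mol for the bromo member, a gap of 2.3 kcal/mol with the bromo member as the lower.

At B3LYP-D3(BJ)/def2-TZVP, the methyl member has a barrier of 12.1 kcal/mol and the bromo member one of 9.4 kcal/mol; between the two lies a gap of 2.7 kcal/mol, the bromo member being the lower.

From B3LYP-D3(BJ)/def2-SVP to B3LYP-D3(BJ)/def2-TZVP the methyl member's barrier moves by +2.2 kcal/mol and the bromo member's by +1.8 kcal/mol; the bromo member's barrier less the methyl member's makes a gap of -2.3 kcal/mol before the change and of -2.7 kcal/mol after, a move of 0.4 kcal/mol.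

With 312 pairs of 247 reactions of this class counted, barriers move by 2.2 kcal/mol in the median, gaps by 0.2 kcal/mol, each taken without its sign; in eight of ten pairs the gap moves by 0.6 kcal/mol at most; among the 99 pairs with a called gap at B3LYP-D3(BJ)/def2-SVP the order is the same at B3LYP-D3(BJ)/def2-TZVP for 81, the other way round for none and too close to call for 18; this pair is among those counted.

When a further pair of the class is taken up, the gap at B3LYP-D3(BJ)/def2-TZVP is estimated as the gap at B3LYP-D3(BJ)/def2-SVP, plus or minus 0.6 kcal/mol in eight cases of ten; a single barrier is another matter: its median move, 2.2 kcal/mol, is at least twice the gap's, 0.2 kcal/mol; these numbers are on the change of level alone, not on how true either level is.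

This pair's own move of the gap, 0.4 kcal/mol, lies within the 0.6 kcal/mol that covers eight cases of ten; the order of the two holds, with the bromo member the lower at B3LYP-D3(BJ)/def2-SVP as at B3LYP-D3(BJ)/def2-TZVP.

How often such an estimate holds was counted on some computed cases of the class; for further cases it may hold less often.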